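Start with the groups at the reacting atoms, which you can read straight off the drawing: `Fc1c(F)c(F)c(/[CH:9]=[CH:8]\[O:7][CH2:4][C:5]#[CH:2])c(F)c1F>>Fc1c(F)c(F)c([C@@H:9]([CH:2]=[C:5]=[CH2:4])[CH:8]=[O:7])c(F)c1F`. The step drawn here, read from left to right, is a propargyl Claisen-type [3,3]-sigmatropic rearrangement to an allene. What is the molecule on the left? It is an enol ether with a propargyl group on oxygen. O7 links the alkene carbon C8 to the methylene carbon C4, and C4 carries the alkyne, with C5 as its inner carbon and C2 as its terminal carbon, which bears one hydrogen. The other alkene carbon, C9, bears a pentafluorophenyl ring. And the molecule on the right? It is an aldehyde and a terminal allene in one: C8 is the carbonyl carbon, O7 the carbonyl oxygen, and C2, C5 and C4 make up the allene, with C4 as its methylene end. C9 is drawn as a stereocentre with one configuration. Which bond is new? C9-C2 forms, joining the aryl-bearing carbon to the alkyne terminus. Which bond is gone? O7-C4 breaks. The bonds between these atoms change as well: C8-O7 rises to a double bond, C4-C5 rises to a double bond, C9-C8 drops to a single bond, and C5-C2, triple on the left, is a double bond on the right. On the left, C9, C8, O7, C4, C5 and C2 form an open chain of six atoms, and the new bond joins its two ends. At the transition state the reacting atoms form a ring of six atoms. In this class one molecule becomes another; both reaction energies are differences between the reactant and the product, each at its lowest located minimum, product side less reactant side; energies, geometries and harmonic frequencies alike come from B3LYP-D3(BJ)/def2-SVP, gas phase. This step's reaction energy is -21.6 kcal/mol in electronic energy and -22.4 kcal/mol with zero-point energy: a correction of -0.8 kcal/mol. With the count of molecules unchanged no vibration is won from free motion or lost to it; each vibration holds zero-point energy even at absolute zero, and the correction comes from how stiff the vibrations are on either side. Over all 14,077 computed steps in which one molecule becomes another, whatever their class, none larger than 26 non-hydrogen atoms, around a median of 0.0 kcal/mol, four in five of the corrections lie from -0.9 kcal/mol to +1.8 kcal/mol; a step of an unknown class can go by its electronic reaction energy alone, give or take 1.8 kcal/mol. For the 197 steps counted in this class alone the correction has a median of -0.9 kcal/mol and spans -1.2 kcal/mol to -0.3 kcal/mol in four cases of five; this step's own correction lies inside that range. With the class known, take 0.9 kcal/mol off a further step's electronic reaction energy to get the one with zero-point energy, with a margin of 0.6 kcal/mol, that range's farthest reach from its median; what the margin covers is the correction's spread, not the error of a reaction energy. Here the rule by the count of molecules leaves -21.6 kcal/mol as it stands, and the calculation gives -22.4 kcal/mol: a gap of 0.8 kcal/mol, inside that rule's margin of 1.8 kcal/mol. By the class's median, -21.6 kcal/mol less 0.9 kcal/mol, the estimate for this step is -22.5 kcal/mol: a gap of 0.1 kcal/mol to the computed -22.4 kcal/mol, inside the class's margin of 0.6 kcal/mol; on this step the class's rule is the closer of the two.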